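In `C=[C:1]([C:8](C)=O)/[C:6](O)=[N:7]/C>>C=[C:1]=[C:6](O)[N:7](C)[C:8](C)=O`, C8-N7 is the bond to be made and C8-C1 the bond to be broken. Steps of two public data sets, computed anew, with the same pattern of forming, breaking and order-changing bonds between the same elements make up its class. The reactant `C=[C:1]([C:8](C)=O)/[C:6](O)=[N:7]/C` is an open chain without a ring, and every atom in it is neutral as drawn. C1 is an alkene carbon: a double bond ties it to a terminal methylene group, and single bonds tie it to C6 and to C8. C8 is the carbonyl carbon of an acetyl group, so besides C1 it bears a methyl group and a doubly bonded oxygen. C6 carries a hydroxyl group and has a double bond to N7. N7 bears a methyl group as its one further substituent. The reactant thus holds three double bonds: one between carbons, one to oxygen and one to nitrogen, the last two each starting on a neighbour of C1. The reacting atoms are C1, C6, N7 and C8, and at the saddle point they form a ring of four atoms. C8 is bonded to C1 in the reactant and to N7 in the product, so the acetyl group passes as a whole from carbon to nitrogen, with its methyl group and its oxygen staying on C8. Of the remaining two bonds, C6-C1 rises to a double bond and C6-N7 drops to a single bond. No hydrogen changes its place. The product `C=[C:1]=[C:6](O)[N:7](C)[C:8](C)=O` is an isomer of the reactant and an allene: C1 now bears two double bonds and no acetyl group, and N7 is an amide nitrogen with three single bonds. Barriers from the minimum at the reactant end of the path, in electronic energy, in the gas phase, on geometries optimised at B3LYP-D3(BJ)/def2-SVP. +0.1 kcal/mol: by so much this step's barrier moves from B3LYP/def2-SVP, 44.8 kcal/mol, to B3LYP-D3(BJ)/def2-SVP, 44.9 kcal/mol. In its class, 282 steps computed alike, the same change comes to -0.1 kcal/mol in the median and to between -0.8 kcal/mol and +0.5 kcal/mol in eight of ten: this step lies inside that span. The class's median move, -0.1 kcal/mol, is small: what counts on a next step of this class computed alike is the allowance: the barrier at B3LYP/def2-SVP with the median added came within 0.7 kcal/mol of the barrier at B3LYP-D3(BJ)/def2-SVP in eight of ten or more of these steps. This step's own sum, 44.7 kcal/mol, misses its barrier at B3LYP-D3(BJ)/def2-SVP by 0.2 kcal/mol: within the allowance; without the median added the miss is 0.1 kcal/mol; this step is one of the 282 steps counted.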